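One group changes and I fix that first. In the amino member, `[CH2:5]=[N:4][O:3][C:9](=C)N`, C9 carries an amino group. In the methyl member, `[CH2:5]=[N:4][O:3][C:9](=C)C`, C9 carries a methyl group. Everything beside that is the same atom for atom.

Where does the group sit? I read the labelled reaction, `C=[C:9](N)[O:3][N:4]=[CH2:5]>>C=[C:9](N)[N+:4]([O-:3])=[CH2:5]`. In the reactant C9 is bonded to O3, and O3 is bonded to N4. In the product C9 is bonded to N4, and O3 hangs on N4 alone with a formal negative charge, while N4 is formally positive. C9-N4 forms. C9-O3 breaks. The varied group stands directly on C9, the atom that takes part in both changes. I commit to that.

What is open? How high is each barrier? How long are the two bonds to C9 at each saddle point? What charge sits on C9, O3 and N4 there? Where does the step come out in energy?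

I need an energy now, and its convention comes with it: the level is B3LYP-D3/TZVP in the gas phase and the energies are given in electronic energy, unless something else is named; a barrier is counted from the reactant as the data set optimised it on its own. The energies are the RGD1 data set's own, at B3LYP-D3/TZVP; the set assigned each saddle point to its reaction with a trained classifier and reports no path followed from any of them at a DFT level; bond orders and charges are ours, at B3LYP-D3(BJ)/def2-SVP on the data set's geometries. On the barriers, the calculation finds that going from the methyl member to the amino member lowers the barrier in electronic energy at B3LYP-D3/TZVP in the gas phase (above the reactant as the data set optimised it on its own) by 1.4 kcal/mol, from 60.4 kcal/mol to 59.0 kcal/mol.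

Now the two transition states, side by side. The group stands on C9, and C9 gives up its oxygen. I ask about the breaking bond: C9-O3 at the transition state of the amino member, 1.84 Å, is longer than that bond at the transition state of the methyl member, 1.72 Å. Then the forming bond from the same carbon: C9-N4 at the transition state of the amino member, 1.79 Å, is longer than that bond at the transition state of the methyl member, 1.63 Å.

How far has each bond changed? One note on terms: charges are IAO charges and bond orders are Wiberg bond orders in the IAO basis, at B3LYP-D3(BJ)/def2-SVP on the data set's geometries. In the computed bond orders, C9-O3 is further along than C9-N4 at the transition state of the amino member. On position, the transition state is central in both members.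

Next the charges, beginning at the carbon that bears the group: the charge on C9 at the transition state of the amino member, 0.32 e, is more positive than that at the transition state of the methyl member, 0.27 e. At the nitrogen that receives C9, the charge on N4 at the transition state of the amino member, 0.05 e, is more negative than that at the transition state of the methyl member, 0.10 e. At the oxygen that C9 gives up, the charge on O3 at the transition state of the amino member, -0.45 e, is more negative than that at the transition state of the methyl member, -0.39 e.

I look at the product side as well: the reaction energy in electronic energy at B3LYP-D3/TZVP in the gas phase (between the molecules of the two sides, each as the data set optimised it on its own) for the methyl member, 7.9 kcal/mol, is higher than that for the amino member, 4.5 kcal/mol.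

Which charge at the transition state goes along with the barrier in this pair?

In this pair the lower barrier in electronic energy at B3LYP-D3/TZVP in the gas phase goes with the more negative charge on O3 at the transition state.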